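The bonds to be made and broken are read from `C[C@:8](c1ccccc1)([CH3:4])[O:3][CH:5]=[O:9]>>C[C:8](c1ccccc1)=[CH2:4].[O:3]=[CH:5][OH:9]`: H4-O9 forms, while H4-C4 and C8-O3 break. The step drawn here, read from left to right, is an ester pyrolysis (syn elimination of an acid from a carboxylic or carbonic ester).

The reactant, `C[C:8]([CH3:4])([O:3][CH:5]=[O:9])c1ccccc1`, is a formate ester. Its alkyl part is built on a tertiary carbon, C8, which carries O3, a phenyl group and two methyl groups. One of those methyl groups is labelled: its carbon is C4, and H4 is one of its three hydrogens. The other methyl group and the phenyl group stay bonded to C8 on both sides of the arrow, and no bond within them changes. O3 is the ester oxygen, singly bonded to C8 and to C5. C5 is the formyl carbon: it bears one hydrogen, the single bond to O3 and a double bond to O9. O9 is the carbonyl oxygen and has no other partner in the reactant. Along the bonds of the reactant, C4, C8, O3 and C5 lie between H4 and O9. At the saddle point the reacting atoms, H4, C4, C8, O3, C5 and O9, form a ring of six atoms.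

Three further bonds change their order. One molecule stands on the left of the arrow and two on the right, and no atom carries a formal charge on either side. C4-C8 rises to a double bond in the alkene `[CH2:4]=[C:8](C)c1ccccc1`, where C4 bears two hydrogens and C8 bears its methyl and phenyl groups. In formic acid, `[O:3]=[CH:5][OH:9]`, O3-C5 rises to a double bond and C5-O9 drops to a single bond, O9 now bears the former H4 as a hydroxyl group, and C5 keeps its hydrogen.

Counted from the reactant at its lowest located minimum; in this class one molecule passes through the saddle point; all at B3LYP-D3(BJ)/def2-SVP, geometries and harmonic frequencies too, as an ideal gas at 298.15 K and 1 atm. Added here are the changes in zero-point energy and thermal enthalpy and the entropy term, which is minus the temperature times the change in entropy. 37.7 kcal/mol in electronic energy, 32.7 kcal/mol in free energy: a correction of -5.0 kcal/mol. One molecule keeps its translation and nearly all its rotation: the entropy term alone comes to -1.0 kcal/mol. 208 reactions of the class are counted: their median correction is -4.8 kcal/mol, and four of five run from -5.8 kcal/mol to -3.8 kcal/mol; here it lies inside that range. What to try on a further reaction of the class: take off 4.8 kcal/mol, allow a margin of 1.0 kcal/mol; at least four cases in five stayed inside that. Here: 32.9 kcal/mol with the median correction, 32.7 kcal/mol by the calculation: 0.2 kcal/mol apart, inside the margin.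

How often such an estimate holds was counted on some computed cases of the class; for further cases it may hold less often.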